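Notes to self on the step `C[C:3](=[O:5])/[C:4](O)=[CH:7]\[C:1](=O)[CH3:9]>>C[C:3]1=[C:4](O)[CH:7]([CH3:9])[C:1](=O)[O:5]1`. Start with what sits where in `C[C:3](=[O:5])/[C:4](O)=[CH:7]\[C:1](=O)[CH3:9]`. C3 is a ketone carbon: it carries a methyl group, the carbonyl oxygen O5, and the alkene carbon C4. C4 bears a hydroxyl group and is double-bonded to C7. C7 has one hydrogen and is joined to C1, the second ketone carbon, whose methyl group is C9. So the chain O5, C3, C4, C7, C1 runs unbroken from one carbonyl oxygen to the other carbonyl carbon, with C9 hanging on the far end.

Now the product, `C[C:3]1=[C:4](O)[CH:7]([CH3:9])[C:1](=O)[O:5]1`. O5 is bonded to C1, so a ring of five atoms is drawn: O5, C3, C4, C7, C1. The methyl group C9 has left C1 and stands on C7. Bond by bond: C1-O5 forms, C9-C7 forms, C9-C1 breaks. Along the chain, C3-O5 drops to a single bond, C4-C3 rises to a double bond, and C4-C7 drops to a single bond. The hydroxyl group stays on C4, and C1 keeps its own carbonyl oxygen, which makes it a lactone carbon.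

At the saddle point the reacting atoms form a ring of six atoms, C9 included. A carbon-carbon bond to a methyl group has to be given up while that methyl group moves to the neighbouring carbon.

Questions to carry forward. How high is the barrier for this step? How far does the number differ when the same structures are evaluated at the other levels? What does the dispersion term do to it?

Convention before any energy: unless something else is named, an energy here is an electronic energy at B3LYP-D3(BJ)/def2-SVP in the gas phase, and a barrier is counted from the minimum at the reactant end of the path.

For the climb itself, keeping the structures of the saddle point and of the minima on both sides as B3LYP-D3(BJ)/def2-SVP gave them, the barrier in electronic energy above the minimum at the reactant end of the path in the gas phase is 49.1 kcal/mol at B3LYP-D3(BJ)/def2-SVP, 49.4 kcal/mol at B3LYP/def2-SVP and 49.6 kcal/mol at M06-2X/def2-TZVP.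

On the dispersion question, at B3LYP-D3(BJ)/def2-SVP, in electronic energy, the D3(BJ) dispersion term moves the barrier, counted from the minimum at the reactant end of the path, by 0.3 kcal/mol, which counts as about the same.

Next level in line: set against B3LYP-D3(BJ)/def2-SVP, M06-2X/def2-TZVP//B3LYP-D3(BJ)/def2-SVP moves the barrier, counted from the minimum at the reactant end of the path, by 0.6 kcal/mol, which counts as about the same, both in electronic energy in the gas phase.

What about the energy between the two ends? The geometry's own level returns a -12.7 kcal/mol reaction energy in electronic energy between the minima at the two ends of the path at B3LYP-D3(BJ)/def2-SVP in the gas phase.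

With the dispersion term left out, the result is a -12.6 kcal/mol reaction energy in electronic energy between the minima at the two ends of the path at B3LYP/def2-SVP//B3LYP-D3(BJ)/def2-SVP in the gas phase.

The remaining level yields a -14.8 kcal/mol reaction energy in electronic energy between the minima at the two ends of the path at M06-2X/def2-TZVP//B3LYP-D3(BJ)/def2-SVP in the gas phase.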